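Start with the drawings. The molecule `C=[O+][O-]` meets `[CH2:9]=[CH:6]c1cccs1` in the 2-thienyl member and `[CH2:9]=[CH:6]O[Si](C)(C)C` in the trimethylsiloxy member. What differs is the group on C6, an alkene carbon that takes up a new bond in the step. The 2-thienyl member puts a ring carbon on C6, the trimethylsiloxy member an oxygen, and C9 at the other alkene end carries no group in either. As drawn, the 2-thienyl member runs `[CH2:1]=[O+:7][O-:2].c1csc([CH:6]=[CH2:9])c1>>c1csc([C@H:6]2[CH2:1][O:7][O:2][CH2:9]2)c1`. C1-C6 and O2-C9 form, while C1-O7 and C6-C9 each drop to a single bond.

What should the group on C6 do? The forecaster reasoned that electron density would be pulled away from C6, and that the group there would decide the price. The 2-thienyl group should help by conjugation across its ring. The forecaster expected the trimethylsiloxy group to help more, with an oxygen lone pair that should stabilize C6 strongly. The forecaster judged that this advantage would outweigh repulsion from the trimethylsilyl group. The forecaster concluded that the trimethylsiloxy member would have the lower barrier, and it guessed how wide the gap would be.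

Unless something else is named, an energy here is an electronic energy at ωB97M-V/def2-TZVP on geometries from B3LYP-D3(BJ)/def2-SVP in the gas phase, and a barrier is counted from the separated molecules. The blind forecast that the trimethylsiloxy member would have the lower barrier does not hold: the barrier in electronic energy above the separated molecules at ωB97M-V/def2-TZVP//B3LYP-D3(BJ)/def2-SVP in the gas phase for the trimethylsiloxy member, -0.1 kcal/mol, is higher than that for the 2-thienyl member, -2.5 kcal/mol. On the size of the gap, the blind forecast of 2.0 kcal/mol for the gap by which the trimethylsiloxy member would lie below the other, both barriers taken in electronic energy above the separated molecules at ωB97M-V/def2-TZVP//B3LYP-D3(BJ)/def2-SVP in the gas phase, came out 4.4 kcal/mol too large.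

How far apart do the two barriers stand? In the calculation, the barrier in electronic energy above the separated molecules at ωB97M-V/def2-TZVP//B3LYP-D3(BJ)/def2-SVP in the gas phase of the trimethylsiloxy member lies 2.4 kcal/mol above that of the 2-thienyl member.

That number alone says nothing about the transition states, so each has to be examined. The group stands on C6. The bond to ask about is C1-C6. By bond order is meant the Wiberg bond order in the IAO basis, at B3LYP-D3(BJ)/def2-SVP. The computed bond orders say that C1-C6 stands at 19% of its change in bond order at the transition state of the 2-thienyl member, and C1-C6 stands at 24% of its change in bond order at the transition state of the trimethylsiloxy member.

And the other new bond, O2-C9? For the thienyl ring, O2-C9 and C1-C6 are about equally far along at the transition state of the 2-thienyl member. For the oxygen group, at the transition state of the trimethylsiloxy member, C1-C6 and O2-C9 are about equally far along.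

Do the two members part on any broader measure of bond change? The two members are about the same in the mean share of their change in bond order that the two forming bonds have made, the share of its change in bond order that O2-C9 has made and the synchronicity, all at the transition state.

Where on the path do the saddle points stand? The transition state is early in both members.

Where does the step end? The reaction energy in electronic energy between the separate, relaxed molecules of the two sides at ωB97M-V/def2-TZVP//B3LYP-D3(BJ)/def2-SVP in the gas phase for the 2-thienyl member, -67.7 kcal/mol, and that for the trimethylsiloxy member, -67.3 kcal/mol, are about the same.

One question remains: what do the barriers look like at the level of the geometries? The barrier in electronic energy above the separated molecules at B3LYP-D3(BJ)/def2-SVP in the gas phase for the 2-thienyl member, -5.5 kcal/mol, and that for the trimethylsiloxy member, -5.5 kcal/mol, are about the same.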